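Bonds to make and break in `FC(F)(F)C[C:5](=[O:3])[CH2:8][SiH3:1]>>FC(F)(F)C[C:5]([O:3][SiH3:1])=[CH2:8]`: Si1-O3 forms and Si1-C8 breaks. The step drawn here, read from left to right, is a 1,3-shift of a silyl group from carbon to oxygen. On the left stands a ketone: C5 is the carbonyl carbon, double-bonded to O3, and it has two carbon neighbours. One is C8, a methylene carbon with two hydrogens and the silyl group on it; the other is a methylene carbon that bears the trifluoromethyl group. The silicon, Si1, carries three hydrogens besides its bond to carbon. On the right stands a silyl enol ether: O3 links C5 to Si1, and C8 is a terminal methylene end. In the drawing C5-O3 drops to a single bond and C8-C5 rises to a double bond. On that side C5 is an alkene carbon, with O3 and the methylene that bears the trifluoromethyl group as its single-bonded neighbours. The energies are electronic, in the gas phase; reaction energies are differences between the reactant and the product, each at its lowest located minimum; both levels are run on one set of geometries, from B3LYP-D3(BJ)/def2-SVP. For this step the calculation gives a reaction energy of -6.3 kcal/mol at B3LYP-D3(BJ)/def2-SVP and of -9.4 kcal/mol at ωB97M-V/def2-TZVP; the shift is -3.1 kcal/mol. For this class (203 counted steps), the same change of level shifts the reaction energy by -1.8 kcal/mol in the median, by -2.6 kcal/mol to -0.4 kcal/mol in eight of ten; this step, one of those counted, lies under that span. For a further step in this class, its reaction energy at B3LYP-D3(BJ)/def2-SVP less 1.8 kcal/mol stands for the one at ωB97M-V/def2-TZVP, give or take 1.4 kcal/mol (how far that span reaches from its median); that margin is on the change of level alone. For this step the rule yields -6.3 kcal/mol less 1.8 kcal/mol, that is -8.1 kcal/mol; at ωB97M-V/def2-TZVP the calculation gives -9.4 kcal/mol; the two values lie 1.3 kcal/mol apart, inside the margin; a step beyond the span's end nearer the median can still lie inside the margin, which is the span's longer side.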